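The forecaster could see the drawn structures and the list of bonds that change, and it could see no number of the calculation. The drawing is this one: `CO[C@@H:2]1[C:1](=O)[CH:8]=[C:5]1c1ccccc1F>>CO/[CH:2]=[C:5](\c1ccccc1F)[CH:8]=[C:1]=O`. The step drawn here, read from left to right, is an electrocyclic ring opening of a cyclobutenone to a vinylketene.

Read it the way a bench chemist reads a scheme. The four-membered ring on the left holds C1, the carbonyl carbon, then C2, which carries a hydrogen and the methoxy group, then C5, which carries the fluorine-bearing aryl ring, and C8, which carries a hydrogen. C5 and C8 share the ring double bond. On the right the ring is gone: C1-C2 breaks, C1-C8 rises to a double bond, C5-C2 rises to a double bond, and C8-C5 drops to a single bond. The methoxy group now sits on an open chain, and C1 is the middle carbon of the ketene.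

The forecaster reasoned that the methoxy group on C2 would act as the decisive donor as the bond stretched. It reasoned that the carbonyl at C1 would accept electron density in the same event. The forecaster judged that this pairing across C1-C2 would make the cleavage markedly easier and hold the barrier down. It expected the electrons to reorganise only after substantial stretching of that bond, so the transition state should be central.

Start with the bond that has to go. In the calculation the ring bond runs from C1-C2 at 1.57 Å at the reactant end of the path to C1-C2 at 2.10 Å at the transition state. The forecast of 2.08 Å for C1-C2 was 0.02 Å too short, which counts as a hit.

How far have the other bonds of the skeleton moved by then? By bond order is meant the Wiberg bond order in the IAO basis, by charge the IAO charge, at B3LYP-D3(BJ)/def2-SVP. The saddle point shows a C1-C2 bond order of 0.39 at the transition state, alongside a C8-C5 bond order of 1.33. The remaining two bonds stand at a C1-C8 bond order of 1.37 and a C5-C2 bond order of 1.27. C1-C2 has made 59% of its change in bond order. The blind forecast that the transition state would be central holds: the saddle point is central. Along the path the bonds change in one stage.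

That leaves the energies, and a word on how they are counted. The level is ωB97M-V/def2-TZVP//B3LYP-D3(BJ)/def2-SVP in the gas phase and the energies are given in electronic energy, unless something else is named; a barrier is counted from the minimum at the reactant end of the path. From one end of the step to the other, the calculation gives a reaction energy in electronic energy between the minima at the two ends of the path at ωB97M-V/def2-TZVP//B3LYP-D3(BJ)/def2-SVP in the gas phase that comes to 3.1 kcal/mol. The climb out of the ring is a barrier in electronic energy above the minimum at the reactant end of the path at ωB97M-V/def2-TZVP//B3LYP-D3(BJ)/def2-SVP in the gas phase that comes to 27.4 kcal/mol. The blind forecast of 26.0 kcal/mol for the barrier in electronic energy above the minimum at the reactant end of the path at ωB97M-V/def2-TZVP//B3LYP-D3(BJ)/def2-SVP in the gas phase was 1.4 kcal/mol too low, which counts as a hit.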